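`CO/[CH:4]=[CH:9]/[CH:3]=[CH2:7].C[C:6]([N+](=O)[O-])=[CH2:8]`

Student: If a methyl group on C4 is replaced by a methoxy group, as in this diene, what happens to the barrier?

Tutor: Let us begin with what the drawings show. The diene `[CH2:7]=[CH:3]/[CH:9]=[CH:4]/OC` carries a methoxy group on C4, and the diene `[CH2:7]=[CH:3]/[CH:9]=[CH:4]/C` carries a methyl group on that same atom. Their partner is `[CH2:8]=[C:6](C)[N+](=O)[O-]` in both reactions, with a nitro group and a methyl group on C6 and a bare methylene end at C8. The new bonds are C7-C6 and C4-C8, and the product ring has six atoms. C3-C9 rises to a double bond, while C7-C3, C9-C4 and C6-C8 each drop to a single bond. The group that varies therefore sits directly on an atom that gains a bond.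

The forecaster reasoned that the methoxy group would donate strongly through its lone pair, while a methyl group would donate only weakly. It argued that the methoxy diene should have a smaller frontier-orbital gap with the partner and should pass more charge to it. The forecaster judged the cost at the forming C4-C8 bond to be similar for both groups. The forecaster expected the methoxy member to have the lower barrier and guessed a size for the gap.

Unless something else is named, an energy here is an electronic energy at ωB97M-V/def2-TZVP on geometries from B3LYP-D3(BJ)/def2-SVP in the gas phase, and a barrier is counted from the separated molecules. The blind forecast that the methoxy member would have the lower barrier does not hold: the barrier in electronic energy above the separated molecules at ωB97M-V/def2-TZVP//B3LYP-D3(BJ)/def2-SVP in the gas phase for the methyl member, 17.4 kcal/mol, is lower than that for the methoxy member, 18.5 kcal/mol. As to the size of that gap, the blind forecast of 3.5 kcal/mol for the gap by which the methoxy member would lie below the other, both barriers taken in electronic energy above the separated molecules at ωB97M-V/def2-TZVP//B3LYP-D3(BJ)/def2-SVP in the gas phase, came out 4.6 kcal/mol too large. Going from one member to the other, the barrier in electronic energy above the separated molecules at ωB97M-V/def2-TZVP//B3LYP-D3(BJ)/def2-SVP in the gas phase of the methoxy member lies 1.1 kcal/mol above that of the methyl member.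

Now let us look inside each transition state. By bond order is meant the Wiberg bond order in the IAO basis, at B3LYP-D3(BJ)/def2-SVP. The transition state is early in both members. The varied group stands on C4, so the first bond to ask about is the one that C4 makes to C8. The two members are about the same in the mean share of their change in bond order that the two forming bonds have made and the share of its change in bond order that C4-C8 has made, all at the transition state.

Then we go to the far end of the diene, where C7 meets C6. The share of its change in bond order that C7-C6 has made at the transition state of the methoxy member, 32%, is larger than that at the transition state of the methyl member, 25%. Within the methyl member, at the transition state of the methyl member, C4-C8 is further along than C7-C6.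

How evenly do the two new bonds develop in each member? The synchronicity at the transition state of the methyl member, 0.76, is smaller than that at the transition state of the methoxy member, 0.88.

And where does the step end? The reaction energy in electronic energy between the separate, relaxed molecules of the two sides at ωB97M-V/def2-TZVP//B3LYP-D3(BJ)/def2-SVP in the gas phase for the methyl member, -47.8 kcal/mol, is lower than that for the methoxy member, -44.1 kcal/mol.

One question remains: how far does the gap between the barriers hang on the method? For the geometry's own method, the barrier in electronic energy above the separated molecules at B3LYP-D3(BJ)/def2-SVP in the gas phase for the methoxy member, 11.8 kcal/mol, is higher than that for the methyl member, 10.6 kcal/mol.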